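`Cc1ccc([N:1]=[N+:3]=[N-:7])cc1.COC(=O)C[C:8]#[CH:6]>>COC(=O)C[c:8]1[n:7][n:3][n:1](-c2ccc(C)cc2)[cH:6]1`

`N#CC[N:1]=[N+:3]=[N-:7].COC(=O)C[C:8]#[CH:6]>>COC(=O)C[c:8]1[n:7][n:3][n:1](CC#N)[cH:6]1`

Taken from left to right as drawn, each of the two reactions is a 1,3-dipolar cycloaddition of an azide to an alkyne.

The single change between the two reactions is the group on N1: a 4-methylphenyl ring in the 4-methylphenyl member, a cyanomethyl group in the cyanomethyl member. On the left-hand side of each reaction stand two separate molecules. One is the azide, a chain of the three nitrogen atoms N1, N3 and N7 joined by double bonds, with a formal positive charge on N3 and a formal negative charge on N7. The other, common to both members, is an alkyne: C6 bears a hydrogen and is triple-bonded to C8, and C8 carries a methylene group attached to a methyl ester. On the right-hand side of each reaction stands one molecule, with a five-membered ring of three nitrogen atoms and two carbon atoms. That molecule has two new bonds, N1-C6 and N7-C8, and these close the ring. No drawn bond is gone: N3-N7 and C6-C8, double and triple on the left-hand side, are ring bonds on the right-hand side. On both sides the changed group is bonded directly to N1, one of the atoms that gains a new bond. In the 4-methylphenyl member a ring carbon makes that attachment, with the methyl group at the para position of the ring. In the cyanomethyl member a methylene carbon makes it, and the cyano group is attached to that methylene carbon.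

One definition serves both members: right-hand side less left-hand side, taken between the separate, relaxed molecules of the two sides; lower means more negative or less positive, and a lower member is named only where the two differ by more than 1.0 kcal/mol; at neither level is a structure relaxed again: reactants and products stand as optimised at B3LYP-D3(BJ)/def2-SVP; the reaction energies compared are electronic ones, for the gas phase.

At M06-2X/def2-TZVP the 4-methylphenyl member shows a reaction energy of -71.5 kcal/mol, the cyanomethyl member one of -73.4 kcal/mol: the cyanomethyl member is lower in reaction energy by 1.9 kcal/mol.

The reaction energies at ωB97M-V/def2-TZVP are -75.1 kcal/mol (the 4-methylphenyl member) and -76.7 kcal/mol (the cyanomethyl member); the cyanomethyl member's reaction energy is the lower of the two, by 1.6 kcal/mol.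

Subtracting the 4-methylphenyl member's reaction energy from the cyanomethyl member's gives the energy of a formal exchange: the cyanomethyl member's reaction forwards, the 4-methylphenyl member's backwards.

From M06-2X/def2-TZVP to ωB97M-V/def2-TZVP, -3.6 kcal/mol is the shift of the 4-methylphenyl member's reaction energy and -3.3 kcal/mol that of the cyanomethyl member's: the difference goes from -1.9 kcal/mol to -1.6 kcal/mol, a change of 0.3 kcal/mol.

For this class the count runs over 697 pairs, which draw on 504 reactions: 0.2 kcal/mol is the median size of a difference's change, 3.5 kcal/mol that of a reaction energy's shift; in eight pairs out of ten the change is 0.4 kcal/mol or less; a lower member is named at M06-2X/def2-TZVP in 469 pairs; at ωB97M-V/def2-TZVP that member stays lower in 432, gives way in none, and the call is too close in 37; the pairs counted for the class include this pair.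

Looking ahead to the next pair of this class, the difference at M06-2X/def2-TZVP is kept as the estimate at ωB97M-V/def2-TZVP, with 0.4 kcal/mol either way covering eight cases out of ten; the lower member stays the lower in 432 of 469 pairs that can be ranked; a difference changes by 0.2 kcal/mol in the median, a reaction energy on its own shifts by 3.5 kcal/mol: at least twice as much; the 0.4 kcal/mol reflects how the differences scatter, not how accurate either level is.

This pair's own difference changes by 0.3 kcal/mol between the two settings, within the rule's 0.4 kcal/mol; the cyanomethyl member stays the lower member, at M06-2X/def2-TZVP and at ωB97M-V/def2-TZVP.

How often such an estimate holds was counted on some computed cases of the class; for further cases it may hold less often.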